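`O=[C:7]1[CH2:8][C@@H:2](c2ccccc2F)[O:6]1`

The bonds that have to break are C8-C2 and O6-C7 in `O=[C:7]1[CH2:8][C@@H:2](c2ccccc2F)[O:6]1>>O=[C:7]=[CH2:8].Fc1ccccc1[CH:2]=[O:6]`. The step drawn here, read from left to right, is a [2+2] cycloreversion of a beta-lactone to a ketene and a carbonyl compound. On the left stands one molecule, a beta-lactone with a ring of four atoms: C7, C8, C2 and O6. C7 is the carbonyl carbon of the lactone and carries an oxygen outside the ring. C8 is a methylene carbon. C2 is a stereocentre with one hydrogen and an aryl group, a benzene ring with a fluorine on the carbon next to the one bonded to C2. O6 is the ester oxygen of the ring. On the right stand two molecules. One is ketene, built from C8, C7 and the carbonyl oxygen of C7. The other is an aldehyde, with C2 as its carbonyl carbon, O6 as its carbonyl oxygen, and the fluorinated aryl group and one hydrogen on C2. C8-C2 breaks, which cuts the carbon chain of the lactone, and O6-C7 breaks, which opens the ester link. No bond forms between atoms that were apart on the left. C8-C7 rises to a double bond, and C2-O6 rises to a double bond. C2 is no stereocentre on the right. All energies are electronic energies in the gas phase; reaction energies are differences between the separate, relaxed molecules of the two sides; both levels are run on one set of geometries, from B3LYP-D3(BJ)/def2-SVP. At B3LYP-D3(BJ)/def2-SVP this step's reaction energy is 28.0 kcal/mol; at B3LYP-D3(BJ)/def2-TZVP it is 22.7 kcal/mol; that is a shift of -5.3 kcal/mol. Within the class, over 167 counted steps, the median shift is -5.9 kcal/mol, with eight of ten between -7.3 kcal/mol and -5.4 kcal/mol; this step, one of those counted, lies over that span. Given a further step of the class, the reaction energy at B3LYP-D3(BJ)/def2-TZVP is estimated as the one at B3LYP-D3(BJ)/def2-SVP less 5.9 kcal/mol, usually to within 1.4 kcal/mol, as far as that span reaches from the median; what the margin covers is the shift's spread among the counted steps, not the error of either level. For this step the rule yields 28.0 kcal/mol less 5.9 kcal/mol, that is 22.1 kcal/mol, where B3LYP-D3(BJ)/def2-TZVP gives 22.7 kcal/mol, a gap of 0.6 kcal/mol, inside the margin; a step beyond the span's end nearer the median can still lie inside the margin, which is the span's longer side.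

How often such an estimate holds was counted on some computed cases of the class; for further cases it may hold less often.

This step's reaction energy is better taken from ωB97M-V/def2-TZVP, which on the same geometries gives +29.7 kcal/mol.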